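How far along its path does the saddle point of this step lie, and does the step go with its class?

Start with the groups on the reacting atoms, as drawn: `N#C[C:1]1=[C:3](c2ccc(F)cc2)[C@H:9]2O[C@@H:8]1[CH:7]=[CH:6]2>>N#C[c:1]1[c:3](-c2ccc(F)cc2)[cH:9]o[cH:8]1.[CH:6]#[CH:7]`. C1 carries the cyano group. C3, its neighbour across a double bond, carries a para-fluorophenyl group, with the fluorine opposite the link to C3. These are the two substituents of the molecule. C9 and C8 each carry one hydrogen, and so do C6 and C7. C9 is bonded to C3, and C8 is bonded to C1, so the carbon with the para-fluorophenyl group stands next to C9 and the carbon with the cyano group stands next to C8. An oxygen joins C9 and C8. C6 and C7 are joined by a second double bond, C6 is bonded to C9, and C7 is bonded to C8.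

Walking round the carbons gives a six-membered ring: C1, C3, C9, C6, C7, C8. The oxygen bridges this ring, and so two five-membered rings share it, one holding C1 and C3, the other holding C6 and C7.

As drawn, from left to right, this step is a retro-Diels-Alder loss of an alkyne from a 7-oxanorbornadiene to a furan.

On the right of the arrow stand the furan `N#C[c:1]1[cH:8]o[cH:9][c:3]1-c1ccc(F)cc1` and the alkyne `[CH:6]#[CH:7]`. The ring of the furan is the five-membered ring that holds C1 and C3: the oxygen, C9, C3, C1, C8. Two bonds break, C9-C6 and C8-C7, and these are the two links between the alkyne's carbons and the rest of the molecule. No new link appears between atoms that were apart in the reactant. The change lies in the bonds that remain. C9-C3 rises to a double bond. C1-C8 rises to a double bond. C3-C1 drops to a single bond. C7-C6 rises to a triple bond. The oxygen keeps its bonds to C9 and C8 from end to end. The cyano group stays on C1 and the para-fluorophenyl group stays on C3, so both substituents end on the furan, and the alkyne leaves with hydrogen alone on its two carbons.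

A bond's progress is the share made of its change in Wiberg bond order from end to end of the path; the energies, electronic, in the gas phase, at B3LYP-D3(BJ)/def2-SVP, count from the minimum at the reactant end of the path. 40.1 kcal/mol is the barrier, +13.9 kcal/mol the reaction energy. The saddle point has C9-C6 at 2.19 Å (bond order 0.37) and C8-C7 at 2.14 Å (bond order 0.39). On the mean the two breaking bonds have come 61% of their way at the saddle point; the 198 steps of its class computed alike show a median of 60%, eight of ten between 59% and 63%: this step lies inside that span. These steps split at their median reaction energy, +11.1 kcal/mol: the less uphill half has its saddle points at a median of 60%, the other half at 61%: within a point of each other: in this class the two halves do not part; this step is of the more uphill half. Three classes, computed alike and ordered by their median reaction energies, each with that median and, behind it, the median of how far the bonds have come at its saddle points: an intramolecular Diels-Alder reaction, 342 steps: -36.4 kcal/mol, 35%; a concerted [3,3] rearrangement of an O-allylic thiono compound to the S-allylic thiolo compound, 38 steps: -10.3 kcal/mol, 43%; this step's class, 198 steps: +11.1 kcal/mol, 60%. A next step of this step's class has 3 points to allow for around the class's median: eight of ten or more of its steps keep within that.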